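Let us start with what hangs on the reacting atoms of the nitrone `CC/[CH:7]=[N+:8](/C)[O-:1]`. C7 carries the ethyl group and one hydrogen and is doubly bonded to N8. N8 carries the methyl group and O1, with a formal plus on N8 and a formal minus on O1. Across from it we draw the alkene `C1CC1[CH:6]=[CH2:9]`. Here C6 carries the cyclopropyl ring and one hydrogen, and C9 is a methylene end. Two new bonds have to form, one at C7 and one at O1, and they close a ring of five atoms. C7-N8 drops to a single bond, and C6-C9 drops to a single bond.

The fork lies in which alkene carbon goes where. If C7-C9 forms and O1-C6 forms, the substituted carbon ends up at oxygen, and we get `CC[C@@H:7]1[CH2:9][C@H:6](C2CC2)[O:1][N:8]1C` on the exo path and `CC[C@@H:7]1[CH2:9][C@@H:6](C2CC2)[O:1][N:8]1C` on the endo path. If C7-C6 forms and O1-C9 forms, the substituted carbon ends up at carbon, and we get `CC[C@H]1[C@@H](C2CC2)CON1C` on the exo path and `CC[C@@H]1[C@@H](C2CC2)CON1C` on the endo path. Endo and exo go here by the cyclopropyl group as the reference group. Four paths leave from the same two molecules.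

Before any numbers, what would a reader of the drawings say? The forecaster reasoned that the cyclopropyl group would push electron density toward C9. It reasoned that O1 would be the richer and harder end of the nitrone. The forecaster expected that O1 would pair with C6 and that C7 would pair with C9. The forecaster argued that joining C7 to C6 would force two substituted carbons to bond directly at a cost. It expected that both substituted carbon at oxygen paths would have barriers below both substituted carbon at carbon paths. Within each pairing the forecaster pictured the endo approach bringing the cyclopropyl group close to the methyl group on N8 and, mistakenly, to the ethyl group on C7; with this Z nitrone it is the exo approach that puts the cyclopropyl group on the ethyl group's side. On that mistaken picture, the forecaster thought that the exo approach should keep the cyclopropyl group clear of both. It expected that the exo path would have the lower barrier in each pair.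

Here the level is ωB97M-V/def2-TZVP//B3LYP-D3(BJ)/def2-SVP in the gas phase, energies are told in electronic energy and a barrier is measured from the separated molecules, save where something else is named. On the four barriers, the blind forecast that the barriers would rise in the order the exo substituted carbon at oxygen path, the endo substituted carbon at oxygen path, the exo substituted carbon at carbon path and the endo substituted carbon at carbon path holds as far as the calculation tells them apart: in rising order of the barrier in electronic energy above the separated molecules at ωB97M-V/def2-TZVP//B3LYP-D3(BJ)/def2-SVP in the gas phase: the exo substituted carbon at oxygen path, 13.6 kcal/mol; the endo substituted carbon at oxygen path, 15.3 kcal/mol; the endo substituted carbon at carbon path, 16.6 kcal/mol, and the exo substituted carbon at carbon path, 17.6 kcal/mol, about the same.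

With those heights on the board we go to the saddle points themselves. The bond orders are of Wiberg's kind, in the IAO basis, at B3LYP-D3(BJ)/def2-SVP. We begin by writing up 2.19 Å for C7-C6 and 2.10 Å for O1-C9 at the transition state of the exo substituted carbon at carbon path. Along the same bonds, C7-C6 has made 41% of its change in bond order, and O1-C9 has made 39% of its change in bond order. At the transition state of the exo substituted carbon at carbon path, C7-C6 and O1-C9 are about equally far along, and the transition state of the exo substituted carbon at carbon path is central.

Then we write up 2.14 Å for C7-C9 and 2.20 Å for O1-C6 at the transition state of the endo substituted carbon at oxygen path. At these two bonds, C7-C9 has made 42% of its change in bond order, and O1-C6 has made 34% of its change in bond order. The transition state of the endo substituted carbon at oxygen path is early.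

Beside it goes 2.12 Å for C7-C9 and 2.21 Å for O1-C6 at the transition state of the exo substituted carbon at oxygen path. In this structure, C7-C9 has made 43% of its change in bond order, and O1-C6 has made 33% of its change in bond order. The transition state of the exo substituted carbon at oxygen path is early.

The board then takes 2.14 Å for C7-C6 and 2.11 Å for O1-C9 at the transition state of the endo substituted carbon at carbon path. For this pair of bonds, C7-C6 has made 43% of its change in bond order, and O1-C9 has made 39% of its change in bond order. The transition state of the endo substituted carbon at carbon path is central.

Now we set the paths against each other. The exo substituted carbon at oxygen path is favoured over the endo substituted carbon at oxygen path, of the paths computed, and the barrier in electronic energy above the separated molecules at ωB97M-V/def2-TZVP//B3LYP-D3(BJ)/def2-SVP in the gas phase of the endo substituted carbon at oxygen path lies 1.7 kcal/mol above that of the exo substituted carbon at oxygen path. Across the two pairings, the barrier in electronic energy above the separated molecules at ωB97M-V/def2-TZVP//B3LYP-D3(BJ)/def2-SVP in the gas phase of the endo substituted carbon at carbon path lies 3.0 kcal/mol above that of the exo substituted carbon at oxygen path. In the same way, the barrier in electronic energy above the separated molecules at ωB97M-V/def2-TZVP//B3LYP-D3(BJ)/def2-SVP in the gas phase of the exo substituted carbon at carbon path lies 4.0 kcal/mol above that of the exo substituted carbon at oxygen path.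

Now the reaction energies. In rising order of the reaction energy in electronic energy between the separate, relaxed molecules of the two sides at ωB97M-V/def2-TZVP//B3LYP-D3(BJ)/def2-SVP in the gas phase: the endo substituted carbon at oxygen path, -33.9 kcal/mol, and the exo substituted carbon at oxygen path, -33.1 kcal/mol, about the same; the endo substituted carbon at carbon path, -30.6 kcal/mol, and the exo substituted carbon at carbon path, -29.8 kcal/mol, about the same. Does the reaction energy go along with the barrier here? Among the four paths, in every pair that differs in both, the lower barrier in electronic energy above the separated molecules at ωB97M-V/def2-TZVP//B3LYP-D3(BJ)/def2-SVP in the gas phase goes with the lower reaction energy between the separate, relaxed molecules of the two sides; in one further pair the barrier differs though the reaction energy does not.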